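`C=[C:6](C)[CH2:9][C:5](=O)[NH:8]O`

Reading the groups off the drawing: C5 carries the carbonyl oxygen, N8 carries a hydrogen and a hydroxyl group, C9 is a methylene, and C6 carries a methyl group and a double bond to a terminal methylene: `C=[C:6](C)[CH2:9][C:5](=O)[NH:8]O>>O=[C:5]=[CH2:9].C=[C:6](C)[NH:8]O`.

This step is classed by the bonds that change in it: a carbon-nitrogen bond forms, a carbon-carbon bond breaks, a carbon-nitrogen bond breaks and a carbon-carbon single bond becomes a double bond; the other members are steps that start from one molecule, taken from two public data sets and computed anew, that share this pattern. In the steps of one class the same bonds change and the same ones share an atom; the members have at most 10 non-hydrogen atoms.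

The reactant `C=[C:6](C)[CH2:9][C:5](=O)[NH:8]O` is a hydroxamic acid with one carbon, C9, linking its carbonyl carbon C5 to the alkene carbon C6. N8 is bonded to C5, which gives a chain of four reacting atoms: N8, C5, C9, C6. At the saddle point these reacting atoms form a ring of four atoms. One molecule goes in and two come out. N8-C6 forms, joining the two ends of that chain. C9-C6 breaks and N8-C5 breaks, cutting its two outer links. C9-C5 rises to a double bond. The new pieces are `[CH2:9]=[C:5]=O`, ketene, where C5 is double-bonded to its oxygen and to C9, and `C=[C:6](C)[NH:8]O`, a hydroxylamine where the alkene carbon C6 bears N8 in the place of C9.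

Barriers from the minimum at the reactant end of the path, in electronic energy, in the gas phase, on geometries optimised at B3LYP-D3(BJ)/def2-SVP. At B3LYP-D3(BJ)/def2-SVP this step's barrier is 84.6 kcal/mol, at ωB97M-V/def2-TZVP 85.6 kcal/mol: a move by +1.0 kcal/mol. For that change the class's median is +3.8 kcal/mol over 419 steps computed alike; eight of ten lie between +0.7 kcal/mol and +7.7 kcal/mol; this step lies inside that span. A median move of +3.8 kcal/mol is less than the scatter around it: the allowance counts for more than the median; take the barrier at B3LYP-D3(BJ)/def2-SVP of a next step computed alike and add the median of its class; the barrier at ωB97M-V/def2-TZVP should lie within 3.9 kcal/mol of that: eight of ten or more of the counted steps lay inside. Taken as it is, this step's barrier at B3LYP-D3(BJ)/def2-SVP misses the one at ωB97M-V/def2-TZVP by 1.0 kcal/mol; the sum with the median, 88.4 kcal/mol, is 2.8 kcal/mol off, within the allowance; on this step the median added makes the miss larger, not smaller. This step is one of the 419 steps counted.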